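`[CH2:2]=[S+:1][O-:9].C/[CH:7]=[CH:8]\c1cccnc1`

Ring of five reacting atoms at the saddle point, endo, and that is the thing to hold in mind: C2, S1, O9, C7, C8, then back to C2. Every bond that changes lies on this loop. The step as drawn: `[CH2:2]=[S+:1][O-:9].C/[CH:7]=[CH:8]\c1cccnc1>>C[C@H:7]1[O:9][S:1][CH2:2][C@H:8]1c1cccnc1`.

The step drawn here, read from left to right, is a 1,3-dipolar cycloaddition of a sulfine (a thiocarbonyl oxide) to an alkene.

Go through the two molecules. The sulfine is `[CH2:2]=[S+:1][O-:9]`: a methylene carbon, C2, double-bonded to S1, and S1 singly bonded to O9, with the formal plus on S1 and the formal minus on O9. C2 carries two hydrogens, and S1 and O9 carry no further groups. The alkene is `C/[CH:7]=[CH:8]\c1cccnc1`: C7 and C8 are joined by the double bond, and each has one hydrogen. C7 bears a methyl group. C8 bears a pyridine ring, attached through a ring carbon meta to the ring nitrogen. The double bond is drawn cis, with the methyl group and the pyridine ring on the same side.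

Now connect the ends. The methylene end C2 goes to C8, the carbon with the pyridine ring, and C2-C8 forms. O9 goes to C7, the carbon with the methyl group, and O9-C7 forms. Those are the two new bonds, both between the two molecules. C2-S1 drops to a single bond. C8-C7 drops to a single bond. Nothing drawn here breaks outright: S1 stays bonded to C2 and to O9, and C7 stays bonded to C8.

The two molecules end up as one, so a ring closes. The product is `C[C@H:7]1[O:9][S:1][CH2:2][C@H:8]1c1cccnc1`, a saturated five-membered ring of C7, O9, S1, C2 and C8, with oxygen and sulfur adjacent. It has no formal charges as drawn. S1 now sits between O9 and C2 with no other substituent. C2 is the ring's methylene, between S1 and C8. C7 carries the methyl group and O9; C8, its neighbour, carries the pyridine ring and C2. Both C7 and C8 keep one hydrogen and are drawn as stereocentres. The pyridine ring and the methyl group are unchanged as drawn.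

At B3LYP-D3(BJ)/def2-SVP in the gas phase: electronic energies, counted from the complex of the two partners; a bond's progress is the share made of its change in Wiberg bond order between the path's two ends.

16.7 kcal/mol up to the saddle point, -35.0 kcal/mol from end to end of the path.

At the saddle point C2-C8 measures 2.23 Å (bond order 0.37) and O9-C7 measures 2.20 Å (bond order 0.31).

The 299 steps of its class, computed alike, have a median of 37% for how far the two forming bonds have come at the saddle point, and eight of ten lie between 33% and 39%; here it is 35% on the mean: this step lies inside that span.

Up to a reaction energy of -30.6 kcal/mol, their median, these steps make up the more downhill half, with saddle points at a median of 36%; the other half at 38%: in this class the bonds have come less far at the saddle points of the more downhill steps; this step is of the more downhill half.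

Its class beside two others computed alike, in the order of their median reaction energies; each gives that median and the median of how far the bonds have come at the saddle points: 45 steps of the kind an addition of a singlet carbene to an alkyne (a cyclopropene forms): -66.8 kcal/mol, 26%; this step's own class, 299 steps: -30.6 kcal/mol, 37%; 45 steps of the kind a loss of dihydrogen from a cyclohexa-1,4-diene to an arene: -3.4 kcal/mol, 47%.

In this step's class the bonds have come within 4 points of the class's median in eight of ten or more of the steps: so much to allow for on a next step of the class; less far the more downhill that next step is. The def2-SVP basis is too small for the bonds of oxidised sulfur. On the same geometries the more reliable ωB97M-V/def2-TZVP gives this step a barrier of 24.7 kcal/mol and a reaction energy of -30.0 kcal/mol. At ωB97M-V/def2-TZVP the median reaction energy for this step's class would be about -27 kcal/mol in place of -30.6 kcal/mol.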